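What can be read off the drawing alone? In `CC[C:1](=O)[O:9]/[CH:8]=[N:5]/c1ccc(Br)cc1` a propanoyl group sits on O9, O9 is bonded to C8, C8 carries one hydrogen and a double bond to N5, and N5 bears the bromophenyl ring. In `CC[C:1](=O)[N:5]([CH:8]=[O:9])c1ccc(Br)cc1` the propanoyl group stands on N5, beside that same ring, and C8 has become a formyl carbon. The step as drawn is `CC[C:1](=O)[O:9]/[CH:8]=[N:5]/c1ccc(Br)cc1>>CC[C:1](=O)[N:5](c1ccc(Br)cc1)[CH:8]=[O:9]`. N5-C1 forms and O9-C1 breaks, while C8-O9 rises to a double bond and C8-N5 drops to a single bond. As drawn, from left to right, this step is a Mumm rearrangement.

What would one have to believe to estimate a barrier from this? The forecaster reasoned that only O9 and C8 lie between N5 and C1. It reasoned that the attack would have to pass through a tight arrangement of N5, C8, O9 and C1, and that this would cost a great deal. It expected the bromophenyl ring to make N5 slightly less nucleophilic and to push the barrier up. The forecaster judged that the product would gain energy, since the nitrogen lone pair would be shared between two carbonyls. It thought the competition of those carbonyls for one lone pair should temper that gain.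

Before any height can be tested, the terms must be fixed: here the level is ωB97M-V/def2-TZVP//B3LYP-D3(BJ)/def2-SVP in the gas phase, energies are told in electronic energy and a barrier is measured from the reactant at its lowest located minimum, save where something else is named. So how high is the saddle point? The calculation answers with a barrier of 24.5 kcal/mol at ωB97M-V/def2-TZVP//B3LYP-D3(BJ)/def2-SVP in the gas phase, in electronic energy, above the reactant at its lowest located minimum. The blind forecast of 30.0 kcal/mol for the barrier in electronic energy above the reactant at its lowest located minimum at ωB97M-V/def2-TZVP//B3LYP-D3(BJ)/def2-SVP in the gas phase lies 5.5 kcal/mol over the calculated value.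

Does that figure depend on the kind of energy chosen? Zero-point energy is the vibrational energy that a molecule keeps even in its lowest vibrational state. Including it, the saddle point stands at a barrier of 23.8 kcal/mol at ωB97M-V/def2-TZVP//B3LYP-D3(BJ)/def2-SVP in the gas phase, in electronic energy with zero-point energy, above the reactant at its lowest located minimum. What about enthalpy? Here the step has a barrier of 23.5 kcal/mol at ωB97M-V/def2-TZVP//B3LYP-D3(BJ)/def2-SVP in the gas phase, in enthalpy, above the reactant at its lowest located minimum. And free energy? The harmonic treatment yields a barrier of 24.7 kcal/mol at ωB97M-V/def2-TZVP//B3LYP-D3(BJ)/def2-SVP in the gas phase, in free energy (harmonic, 1 atm), above the reactant at its lowest located minimum. The low modes can be handled another way, which yields a barrier of 24.4 kcal/mol at ωB97M-V/def2-TZVP//B3LYP-D3(BJ)/def2-SVP in the gas phase, in free energy (low modes after Grimme, 1 atm), above the reactant at its lowest located minimum. And the standard state? With that change the count stands at a barrier of 24.4 kcal/mol at ωB97M-V/def2-TZVP//B3LYP-D3(BJ)/def2-SVP in the gas phase, in free energy (low modes after Grimme, 1 M), above the reactant at its lowest located minimum.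

One more question remains: where does the count begin? Every barrier so far starts from the reactant at its lowest located minimum, yet the path has a minimum of its own at the reactant end. The step then has a barrier of 19.9 kcal/mol at ωB97M-V/def2-TZVP//B3LYP-D3(BJ)/def2-SVP in the gas phase, in electronic energy, above the minimum at the reactant end of the path.

Where does the step lead? The path shows a reaction energy of -14.3 kcal/mol at ωB97M-V/def2-TZVP//B3LYP-D3(BJ)/def2-SVP in the gas phase, in electronic energy, between the minima at the two ends of the path. It also has a reaction energy of -16.2 kcal/mol at B3LYP-D3(BJ)/def2-SVP in the gas phase, in electronic energy, between the minima at the two ends of the path. The two species show a reaction energy of -11.5 kcal/mol at ωB97M-V/def2-TZVP//B3LYP-D3(BJ)/def2-SVP in the gas phase, in electronic energy, between the reactant and the product, each at its lowest located minimum. The blind forecast of -12.0 kcal/mol for the reaction energy in electronic energy between the reactant and the product, each at its lowest located minimum at ωB97M-V/def2-TZVP//B3LYP-D3(BJ)/def2-SVP in the gas phase lies 0.5 kcal/mol under the calculated value and counts as a hit.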